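Two molecules meet here, and their substituents can be read straight from the drawing. In `Cl[C:1](=[CH2:3])[CH:2]=[O:4]` a chlorine atom sits on C1, the carbon that links the methylene end C3 to the aldehyde carbon C2, which carries O4. In `CO[C:8](C)=[CH2:7]` a methoxy group and a methyl group both sit on C8, and C8 is doubly bonded to the methylene end C7. The step as drawn is `Cl[C:1](=[CH2:3])[CH:2]=[O:4].CO[C:8](C)=[CH2:7]>>CO[C@@:8]1(C)[O:4][CH:2]=[C:1](Cl)[CH2:3][CH2:7]1`. The step drawn here, read from left to right, is a hetero-Diels-Alder reaction of a heterodiene with an alkene.

Two bonds form: C3-C7 joins the two methylene ends, and O4-C8 joins the aldehyde oxygen to the carbon bearing the methoxy group. In the same step C3-C1 drops to a single bond, C2-O4 drops to a single bond and C7-C8 drops to a single bond, while C1-C2 rises to a double bond. The product is a six-membered ring holding O4, with the methoxy and methyl groups on C8 beside O4, and with C1 keeping its chlorine. The transition state between the two sides is exo, with methyl as the reference group, and at this saddle point the reacting atoms form a ring of six atoms.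

The saddle point and the minima on both sides were optimised at B3LYP-D3(BJ)/def2-SVP; M06-2X/def2-TZVP and PBE0-D3(BJ)/def2-SVP are single points on those structures. How high is the barrier of this step at each of these levels, and how far apart do the numbers stand? What is the reaction energy at each? What follows concerns this one saddle point and these levels alone. Energies are given in electronic energy at B3LYP-D3(BJ)/def2-SVP in the gas phase and a barrier is counted from the separated molecules, unless something else is named.

Take the shifts from the geometry's own level. Going from B3LYP-D3(BJ)/def2-SVP to M06-2X/def2-TZVP//B3LYP-D3(BJ)/def2-SVP, in electronic energy in the gas phase, raises the barrier, counted from the separated molecules, by 7.1 kcal/mol. For the other single point, going from B3LYP-D3(BJ)/def2-SVP to PBE0-D3(BJ)/def2-SVP//B3LYP-D3(BJ)/def2-SVP, in electronic energy in the gas phase, lowers the barrier, counted from the separated molecules, by 1.9 kcal/mol. The barriers themselves come next: one set of structures, the saddle point and the minima on both sides as optimised at B3LYP-D3(BJ)/def2-SVP, gives a barrier in electronic energy above the separated molecules in the gas phase of 7.3 kcal/mol at B3LYP-D3(BJ)/def2-SVP, 14.4 kcal/mol at M06-2X/def2-TZVP and 5.4 kcal/mol at PBE0-D3(BJ)/def2-SVP.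

Now the two ends of the step, the starting molecules and the ring. Set against each other, they give a reaction energy of -35.1 kcal/mol at B3LYP-D3(BJ)/def2-SVP in the gas phase, in electronic energy, between the separate, relaxed molecules of the two sides. Next comes a reaction energy of -36.0 kcal/mol at M06-2X/def2-TZVP//B3LYP-D3(BJ)/def2-SVP in the gas phase, in electronic energy, between the separate, relaxed molecules of the two sides. Then comes a reaction energy of -43.7 kcal/mol at PBE0-D3(BJ)/def2-SVP//B3LYP-D3(BJ)/def2-SVP in the gas phase, in electronic energy, between the separate, relaxed molecules of the two sides.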